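I start where the forecaster started. The forecaster thought of an alkyl shift across the nitrogen-oxygen bond. I check that against the drawing. The reactant is `C=[N:3][N:9](N)[O:2][CH2:6]C`. The product is `C=[N:3][N+:9](N)([O-:2])[CH2:6]C`. The ethyl group sits on O2 through its methylene carbon C6. O2 is bonded to N9. N9 also carries an amino group and N3, and N3 is doubly bonded to a terminal methylene. In the product C6 is attached to N9, N9 bears a formal positive charge and O2 a formal negative one. So C6-O2 breaks and C6-N9 forms. That is the whole bookkeeping as drawn.

Now the forecaster's line of thought. The forecaster reasoned that a neutral reactant would turn into a charge-separated product with nothing around it to screen the charges. It reasoned that the product should therefore lie well above the reactant. From this the forecaster concluded that the transition state would be late and would look like the amine oxide.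

Next the geometry. The forecaster pictured C6 bridging O2 and N9 in a three-membered arrangement. It expected both partial bonds to be stretched, and it expected the new bond to nitrogen to be a little shorter than the departing bond to oxygen.

Then the barrier. The forecaster judged N9 to be a poor nucleophile because its amino and imine-type neighbours would pull electron density away. The forecaster thought the primary ethyl carbon would get only limited support for any partial positive character. In the forecaster's view the bridging geometry and the charge-separating outcome should add to the cost.

I move to the calculation. I take the bridge before anything else. Three labelled atoms, C6, O2 and N9, make the ring at the saddle point. The optimised saddle point has a C6-N9 distance of 1.88 Å at the transition state. On this contact, the forecast of 1.95 Å for C6-N9 was 0.07 Å too long, which counts as a hit. For reference, the finished bond shows a C6-N9 distance of 1.51 Å at the product end of the path.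

The other side of the bridge. C6 starts from a C6-O2 distance of 1.44 Å at the reactant end of the path. At the top of the path I find a C6-O2 distance of 1.93 Å at the transition state. The forecast of 2.05 Å for C6-O2 was 0.12 Å too long, which counts as a hit.

How far have the bonds come? A convention is needed here: bond orders are Wiberg bond orders in the IAO basis and charges are IAO charges, at B3LYP-D3(BJ)/def2-SVP. For the nitrogen side, C6-N9 stands at 46% of its change in bond order at the transition state. For the oxygen side, C6-O2 stands at 66% of its change in bond order. I also note that on average the two forming and breaking bonds stand at 56% of their change in bond order. Where the saddle point lies along the path: the blind forecast that the transition state would be late does not hold: the transition state is central.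

Now the energies. Another convention: what follows is electronic energy at M06-2X/def2-TZVP on geometries from B3LYP-D3(BJ)/def2-SVP in the gas phase wherever nothing else is named, with each barrier counted from the minimum at the reactant end of the path. The two ends of the path are separated by a reaction energy of 4.5 kcal/mol in electronic energy between the minima at the two ends of the path at M06-2X/def2-TZVP//B3LYP-D3(BJ)/def2-SVP in the gas phase. The climb itself comes out as a barrier of 74.3 kcal/mol in electronic energy above the minimum at the reactant end of the path at M06-2X/def2-TZVP//B3LYP-D3(BJ)/def2-SVP in the gas phase. As for that height, the blind forecast of 48.0 kcal/mol for the barrier in electronic energy above the minimum at the reactant end of the path at M06-2X/def2-TZVP//B3LYP-D3(BJ)/def2-SVP in the gas phase was 26.3 kcal/mol too low.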